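`CCC(=O)[N-:3][N+:1](C)=[CH2:2].COC[C:8]#[CH:6]`

Let us begin with what stays put. Both reactions use the same molecule, `[CH2:2]=[N+:1](C)[N-:3]C(=O)CC`, with its chain of three atoms C2, N1 and N3, and both bring it to a terminal alkyne whose C6 carries a hydrogen. We draw the methoxymethyl reaction as `CCC(=O)[N-:3][N+:1](C)=[CH2:2].COC[C:8]#[CH:6]>>CCC(=O)[N:3]1[N:1](C)[CH2:2][CH:6]=[C:8]1COC` and the cyclopropyl reaction as `CCC(=O)[N-:3][N+:1](C)=[CH2:2].C1CC1[C:8]#[CH:6]>>CCC(=O)[N:3]1[N:1](C)[CH2:2][CH:6]=[C:8]1C1CC1`. Reading the two drawings from left to right, we see two bonds form in each, C2-C6 and N3-C8, while C2-N1 drops to a single bond and C6-C8 drops from a triple to a double bond. The product in both cases holds a five-membered ring with two neighbouring nitrogens.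

One thing differs: the group on C8. That carbon gains a bond, N3-C8, so the change sits directly on an atom that reacts, and C6 is its neighbour. Three questions go on the board. What does the swap do to the barrier? What happens at N3-C8, and then at C2-C6? Where does each reaction end?

We need a common footing for the energies: the level is ωB97M-V/def2-TZVP//B3LYP-D3(BJ)/def2-SVP in the gas phase, the energies are given in electronic energy and a barrier is counted from the separated molecules, unless something else is named. For the barrier, going from the methoxymethyl member to the cyclopropyl member raises the barrier in electronic energy above the separated molecules at ωB97M-V/def2-TZVP//B3LYP-D3(BJ)/def2-SVP in the gas phase by 1.7 kcal/mol, from 11.6 kcal/mol to 13.3 kcal/mol.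

Now we turn to the two transition states and set them side by side. By bond order is meant the Wiberg bond order in the IAO basis, at B3LYP-D3(BJ)/def2-SVP. How far has N3-C8 come in each member, the bond on the carbon that carries the changed group? And then C2-C6, on the neighbouring carbon? Here the calculation finds that the two members are about the same in the mean share of their change in bond order that the two forming bonds have made, the share of its change in bond order that C2-C6 has made and the share of its change in bond order that N3-C8 has made, all at the transition state.

We can also look inside one structure, where at the transition state of the cyclopropyl member, N3-C8 is less advanced than C2-C6. And where do these saddle points sit along the path? In the calculation, the transition state is early in both members.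

How evenly do the two new bonds change? The methoxymethyl member has a synchronicity of 0.75 at the transition state of the methoxymethyl member, and the cyclopropyl member has a synchronicity of 0.70 at the transition state of the cyclopropyl member.

That leaves the third question on the board, the far end of the path. Looking at the two products, the reaction energy in electronic energy between the separate, relaxed molecules of the two sides at ωB97M-V/def2-TZVP//B3LYP-D3(BJ)/def2-SVP in the gas phase for the methoxymethyl member, -65.4 kcal/mol, is lower than that for the cyclopropyl member, -63.1 kcal/mol.

We close with the barriers from the method that produced the geometries, and there the barrier in electronic energy above the separated molecules at B3LYP-D3(BJ)/def2-SVP in the gas phase for the cyclopropyl member, 8.2 kcal/mol, is higher than that for the methoxymethyl member, 6.4 kcal/mol.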